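In `O=[C:3]=[C:6](Cl)Cl.CCC[CH:9]=[O:2]>>CCC[C@@H:9]1[C:6](Cl)(Cl)[C:3](=O)[O:2]1`, two bonds have to be made, C6-C9 and C3-O2, while C6-C3 drops to a single bond and C9-O2 drops to a single bond. Each of those two atom pairs stays bonded in the product.

The step drawn here, read from left to right, is a [2+2] cycloaddition of a ketene with a carbonyl compound to a beta-lactone.

The first reactant, `O=[C:3]=[C:6](Cl)Cl`, is dichloroketene. Its reacting part is a chain of an unlabelled oxygen, C3 and C6, joined by two double bonds, with C3 as the central carbon. C3 carries nothing beyond that oxygen and C6. C6 bears two chlorine atoms and no hydrogen. The second reactant, `CCC[CH:9]=[O:2]`, is butanal. Its carbonyl carbon C9 carries one hydrogen and a straight propyl chain, and its carbonyl oxygen O2 carries no further group. The three carbons of the propyl chain take no part in the bonds that change.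

C6-C9 forms between the chlorine-bearing carbon of the ketene and the carbonyl carbon of the aldehyde. C3-O2 forms between the central carbon of the ketene and the oxygen of the aldehyde. The drawings give the two ends of the step and nothing of what lies between them.

The product, `CCC[C@H:9]1[O:2][C:3](=O)[C:6]1(Cl)Cl`, contains a four-membered ring of three carbons and one oxygen, and it holds every atom of the two reactants. Going round the ring from the oxygen, the sequence is O2, C3, C6, C9, with C9 bonded back to O2. C3 keeps its double bond to the unlabelled oxygen and now has single bonds to O2 and C6. The ring is thus a cyclic ester, with O2 as its ester oxygen and C3 as its carbonyl carbon. C6 keeps both chlorine atoms and has single bonds to C3 and C9. C9 keeps its hydrogen and its propyl chain and has single bonds to O2 and C6. C9 is the one stereocentre of the product, drawn with a single defined configuration. Among the four atoms of the ring, the substituents as drawn are therefore the two chlorine atoms on C6, the propyl chain and hydrogen on C9, and the carbonyl oxygen on C3, while O2 bears none.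

Counted from the complex of the two partners, the energies are electronic, at B3LYP-D3(BJ)/def2-SVP in the gas phase; how far a bond has come is measured by the share made of its change in Wiberg bond order from end to end of the path. The barrier comes to 22.6 kcal/mol, the reaction energy to -34.9 kcal/mol. At the saddle point C6-C9 measures 2.58 Å (bond order 0.22) and C3-O2 measures 1.57 Å (bond order 0.65).

42%: so far, on the mean, the two forming bonds have come at the saddle point; over 342 steps of the class, computed alike, the median is 34%, and the middle eight tenths run from 29% to 41%: this step lies at the upper edge of that span, within a point of its end. Up to a reaction energy of -30.7 kcal/mol, their median, these steps make up the more downhill half, with saddle points at a median of 32%; the other half at 36%: 4 points apart, the more downhill half the less far along, but step by step the tie is weak (a correlation of +0.33 between reaction energy and progress; under +0.50): in this class the two halves do not part clearly; this step is of the more downhill half. The 87 classes computed alike, cut in three by their median reaction energies: in the most downhill third (-107.9 kcal/mol to -31.5 kcal/mol) the classes' saddle points lie at a median of 27%, in the middle third at 39%, in the third at the uphill end (-9.5 kcal/mol to +39.7 kcal/mol) at 51%; this step's class, at -30.7 kcal/mol, is of the middle third; for related steps textbooks know this direction, the more downhill the earlier the saddle point, as the Hammond postulate. On a next step of this step's class allow for 7 points to either side of the class's median: eight of ten or more of its steps lie within that.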